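The bonds to be made and broken are those of `C1CC1[N+:5](=[CH2:2])[O-:9].O=C(C(F)(F)F)[CH:4]=[CH2:6]>>O=C(C(F)(F)F)[C@@H:4]1[O:9][N:5](C2CC2)[CH2:2][CH2:6]1`. As drawn, from left to right, this step is a 1,3-dipolar cycloaddition of a nitrone to an alkene. C2-C6 and O9-C4 are the two bonds that form, and no bond has to break outright. The nitrone `C1CC1[N+:5](=[CH2:2])[O-:9]` supplies three of the reacting atoms: C2, N5 and O9, with N5 at the centre of the chain. The alkene `O=C(C(F)(F)F)[CH:4]=[CH2:6]` supplies the other two, C4 and C6.

In the nitrone, C2 is a methylene end, doubly bound to N5. N5 carries the formal positive charge, and O9, the oxygen on N5, carries the formal negative charge. N5 also bears a cyclopropyl group, attached through one of the ring carbons, and this is the one substituent on the nitrone's reacting atoms apart from the two hydrogens on C2. In the alkene, C6 is likewise a methylene end, doubly bound to C4. C4 bears one hydrogen and the carbonyl carbon of a ketone. That carbonyl carbon bears a trifluoromethyl group, so the carbonyl group stands directly on a reacting atom and the three fluorines lie two carbons away from C4.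

The new bond C2-C6 joins the two methylene ends. The new bond O9-C4 joins the nitrone's oxygen to the substituted carbon of the alkene. C2-N5 drops to a single bond, and C6-C4 drops to a single bond. N5-O9 is drawn as a single bond in the nitrone and in the product alike.

The product `O=C(C(F)(F)F)[C@@H:4]1[O:9][N:5](C2CC2)[CH2:2][CH2:6]1` keeps every atom of the two reactants and carries no formal charge. It holds a saturated five-membered ring, which runs from O9 through N5, C2, C6 and C4 and back to O9. In this ring C2 and C6 are adjacent methylene groups, N5 keeps the cyclopropyl group, and C4 keeps the ketone with its trifluoromethyl group. C4 is drawn as a stereocentre with a defined configuration. At the saddle point the reacting atoms form a ring of five atoms, and the transition state is exo, with the ketone's carbonyl group s-cis to the reacting C4-C6 double bond.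

A bond's progress is the share made of its change in Wiberg bond order from end to end of the path; the energies, electronic, in the gas phase, at B3LYP-D3(BJ)/def2-SVP, count from the complex of the two partners. This step's barrier is 9.1 kcal/mol and its reaction energy -14.2 kcal/mol. The saddle point in numbers: C2-C6 1.99 Å (bond order 0.49) and O9-C4 2.43 Å (bond order 0.20). At the saddle point the two forming bonds have come 35% of their way on the mean; its class, 415 steps computed alike, has a median of 39%, with eight of ten from 30% to 42%: this step lies inside that span. Of these steps the half with a reaction energy of -20.9 kcal/mol or under has its saddle points at a median of 37%, the other half at 41%: in this class the bonds have come less far at the saddle points of the more downhill steps; this step is of the less downhill half. Three classes computed alike, in the order of their median reaction energies, each with that median and with the median of how far the bonds have come at its saddle points: a 1,3-dipolar cycloaddition of a nitrile oxide to an alkene, 1,461 steps: -34.6 kcal/mol, 26%; this step's class, 415 steps: -20.9 kcal/mol, 39%; a loss of carbon monoxide from a pyrrole-2,3-dione to an imidoylketene, 49 steps: +39.7 kcal/mol, 75%. On a next step of this step's class allow for 9 points to either side of the class's median: eight of ten or more of its steps lie within that; less far the more downhill that next step is. At the more reliable ωB97M-V/def2-TZVP the median reaction energy for the 1,3-dipolar cycloaddition of a nitrile oxide to an alkene would be about -45 kcal/mol in place of -34.6 kcal/mol. At ωB97M-V/def2-TZVP the median reaction energy for the loss of carbon monoxide from a pyrrole-2,3-dione to an imidoylketene would be about +31 kcal/mol in place of +39.7 kcal/mol.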